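Question: how does the allyl group of `C=CCSC(=C)c1ccccc1` migrate from sulfur to carbon to give `C=CCCC(=S)c1ccccc1`, and how high is the barrier of that step?

Start with what the drawn structures show. In the labelled reactant `c1ccc([C:8]([S:2][CH2:1][CH:5]=[CH2:9])=[CH2:3])cc1`, the carbon C8 carries three things: a phenyl ring, the sulfur S2 and a double bond to the terminal methylene C3. The sulfur in turn bears an allyl group, made up of the methylene C1, the middle carbon C5 and the terminal methylene C9. In the labelled product `c1ccc([C:8](=[S:2])[CH2:3][CH2:9][CH:5]=[CH2:1])cc1`, the phenyl ring still sits on C8. The bond C3-C9 forms. The bond S2-C1 breaks. Around them, C8-S2 rises to a double bond, C1-C5 rises to a double bond, C3-C8 drops to a single bond and C5-C9 drops to a single bond. The six reacting atoms make a ring of six atoms at the transition state, in a chair shape.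

What would one expect from the structures alone? The forecaster reasoned that six electrons would move around this ring in one coupled event, so that no intermediate should appear and the path should run over one saddle only. The forecaster argued that sulfur makes long and weak bonds to carbon, so the stretching of S2-C1 was expected to come before the closing of C3-C9. The forecaster thought that the phenyl group would stabilise both ends of the path alike and that the energies of reactant and product should be roughly balanced, so it expected a saddle point about midway. For the height, the forecaster reasoned that the weak sulfur-carbon bond and the phenyl group should bring the barrier below that of the oxygen analogue.

Now the path itself, from the reactant end onward. Two conventions come before any number: barriers are counted from the minimum at the reactant end of the path; unless something else is named they are given in electronic energy, in the gas phase, at B3LYP-D3(BJ)/def2-SVP. Likewise, the charges are IAO charges and the bond orders are of Wiberg's kind, in the IAO basis.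

The place to look near the start is the pair of termini C3 and C9 and the link from sulfur to the allyl group: at 4% of the stretch of the path in which the bonds change the electronic energy at B3LYP-D3(BJ)/def2-SVP in the gas phase is 7.2 kcal/mol above the minimum at the reactant end of the path, with C3-C9 at 2.73 Å (bond order 0.05), S2-C1 at 1.90 Å (0.90).

Next comes the top of the profile. There the calculation finds a 19.1 kcal/mol barrier in electronic energy above the minimum at the reactant end of the path at B3LYP-D3(BJ)/def2-SVP in the gas phase. A single-point energy on the same geometry yields a 25.8 kcal/mol barrier in electronic energy above the minimum at the reactant end of the path at ωB97M-V/def2-TZVP//B3LYP-D3(BJ)/def2-SVP in the gas phase. On the height, the blind forecast of 24.0 kcal/mol for the barrier in electronic energy above the minimum at the reactant end of the path at B3LYP-D3(BJ)/def2-SVP in the gas phase came out 4.9 kcal/mol too high.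

Where along the bond changes does this top lie? The blind forecast that the transition state would be central holds: judged by how far the bond changes have come, the transition state is central.

Beyond the saddle point the same two distances are the ones to watch: at 74% of the stretch of the path in which the bonds change the electronic energy at B3LYP-D3(BJ)/def2-SVP in the gas phase is 7.6 kcal/mol above the minimum at the reactant end of the path, with C3-C9 at 1.67 Å (bond order 0.87), S2-C1 at 2.53 Å (0.17).

Two questions remain, the sequence of the two bonds and the number of stages. As to the sequence, the blind forecast that S2-C1 would change before C3-C9 along the path stays open: the calculation does not settle it. Concerning the profile as a whole, the forecast that the path would run in one stage holds: along the path the bonds change in one stage.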